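In `C[C:4]([O:8][C@H:7](Oc1ccccc1)[CH:6]=[CH2:5])=[CH2:3]>>C[C:4](=[O:8])[CH2:3][CH2:5]/[CH:6]=[CH:7]\Oc1ccccc1`, C7 bears a phenoxy group and O8, and it stands next to the alkene carbons C6 and C5, with C5 as the methylene end. O8 is also bonded to C4, which carries a methyl group and the methylene end C3. As drawn, from left to right, this step is a Claisen-type [3,3]-sigmatropic rearrangement of an allyl vinyl or allyl aryl ether, sulfide or amine. C3-C5 forms and O8-C7 breaks. C4-O8 rises to a double bond, and C7-C6 rises to a double bond. C3-C4 drops to a single bond, and C6-C5 drops to a single bond. At the saddle point the reacting atoms form a ring of six atoms, in the shape of a boat.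

The forecaster reasoned that the barrier would start from that of the parent rearrangement. The forecaster reasoned that C7 would develop cationic character at the transition state, and that an oxygen lone pair of the phenoxy group would stabilise it. It expected the methyl group on C4 to lower the transition state as well. It expected the boat to carry a penalty relative to the chair. The forecaster expected a downhill step, because a carbon-carbon bond and a carbonyl would replace a carbon-oxygen single bond and a carbon-carbon double bond. It expected the lost acetal stabilisation and the cis enol ether to temper that gain.

The setting, unless another is named: electronic energy, ωB97M-V/def2-TZVP//B3LYP-D3(BJ)/def2-SVP, the gas phase, with a barrier measured from the reactant at its lowest located minimum. The calculation arrives at a barrier that comes to 31.9 kcal/mol above the reactant at its lowest located minimum, in electronic energy at ωB97M-V/def2-TZVP//B3LYP-D3(BJ)/def2-SVP in the gas phase. For the height of the climb, the blind forecast of 30.0 kcal/mol for the barrier in electronic energy above the reactant at its lowest located minimum at ωB97M-V/def2-TZVP//B3LYP-D3(BJ)/def2-SVP in the gas phase was 1.9 kcal/mol too low, which counts as a hit. The first correction brings a barrier that comes to 30.6 kcal/mol above the reactant at its lowest located minimum, in electronic energy with zero-point energy at ωB97M-V/def2-TZVP//B3LYP-D3(BJ)/def2-SVP in the gas phase. The next rung of the ladder holds a barrier that comes to 30.3 kcal/mol above the reactant at its lowest located minimum, in enthalpy at ωB97M-V/def2-TZVP//B3LYP-D3(BJ)/def2-SVP in the gas phase. Beyond it stands a barrier that comes to 31.3 kcal/mol above the reactant at its lowest located minimum, in free energy (harmonic, 1 atm) at ωB97M-V/def2-TZVP//B3LYP-D3(BJ)/def2-SVP in the gas phase. The treatment of low modes after Grimme places the entropy of each vibration between that of a harmonic oscillator and that of a free rotor, closer to the rotor the softer the vibration, while zero-point energy and enthalpy stay harmonic. That treatment gives a barrier that comes to 31.0 kcal/mol above the reactant at its lowest located minimum, in free energy (low modes after Grimme, 1 atm) at ωB97M-V/def2-TZVP//B3LYP-D3(BJ)/def2-SVP in the gas phase. Last comes the standard state, which gives a barrier that comes to 31.3 kcal/mol above the reactant at its lowest located minimum, in free energy (harmonic, 1 M) at ωB97M-V/def2-TZVP//B3LYP-D3(BJ)/def2-SVP in the gas phase and a barrier that comes to 31.0 kcal/mol above the reactant at its lowest located minimum, in free energy (low modes after Grimme, 1 M) at ωB97M-V/def2-TZVP//B3LYP-D3(BJ)/def2-SVP in the gas phase.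

A second starting point yields a barrier that comes to 31.9 kcal/mol above the minimum at the reactant end of the path, in electronic energy at ωB97M-V/def2-TZVP//B3LYP-D3(BJ)/def2-SVP in the gas phase.

The step has a reaction energy of -18.8 kcal/mol between the reactant and the product, each at its lowest located minimum, in electronic energy at ωB97M-V/def2-TZVP//B3LYP-D3(BJ)/def2-SVP in the gas phase. On the overall balance, the blind forecast of -19.0 kcal/mol for the reaction energy in electronic energy between the reactant and the product, each at its lowest located minimum at ωB97M-V/def2-TZVP//B3LYP-D3(BJ)/def2-SVP in the gas phase was 0.2 kcal/mol too low, which counts as a hit. The path has a reaction energy of -17.0 kcal/mol between the minima at the two ends of the path, in electronic energy at ωB97M-V/def2-TZVP//B3LYP-D3(BJ)/def2-SVP in the gas phase. The path also has a reaction energy of -17.7 kcal/mol between the minima at the two ends of the path, in electronic energy at B3LYP-D3(BJ)/def2-SVP in the gas phase.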